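The forecaster in this case could see the drawn step, the bonds that change, the level and the medium. It could see no number of the calculation: no length, no energy and no bond order. The step is drawn as `CC1(C)C[C@H:5]2[N:9]=[N:8][C@@H:4]1[CH:2]=[N:1]2>>CC1(C)C[CH:5]=[N:1][CH:2]=[CH:4]1.[N:8]#[N:9]`.

As drawn, from left to right, this step is a retro-Diels-Alder loss of dinitrogen from the bicyclic adduct of an azine and an alkene.

In the reactant, C4 and C5 are the bridgeheads, and three bridges of two atoms each join them. One is the azo unit of N8 and N9, another is the imine unit of C2 and N1, and the remaining one is a methylene group joined to a carbon that bears two methyl groups. C4-N8 and N9-C5 break, and N8 and N9 leave as dinitrogen. C5-N1 rises to a double bond, C4-C2 rises to a double bond, N8-N9 rises to a triple bond, and N1-C2 drops to a single bond. What stays behind is the six-membered ring `CC1(C)C=CN=CC1`, beside `N#N`.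

The forecast rested on these structures alone. The forecaster reasoned that the loss of a very stable small molecule should release a great deal of energy. The conjugated ring left behind should add to that driving force. From this the forecaster concluded that the transition state should come early. It expected both breaking bonds to have stretched only moderately at that point. The forecaster reasoned that the new double bond at C4 would be stabilised by conjugation with the imine. C4-N8 should then be slightly the longer of the two breaking bonds at the transition state. For the barrier, the forecaster argued that an unsaturated second bridge should ease the loss of dinitrogen compared with a saturated one. It also reasoned that the conjugation gained in the product should help. From these two arguments the forecaster inferred a figure for the barrier.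

The calculation can now be taken one question at a time, beginning with the geometry of the saddle point. The optimised saddle point carries a single imaginary frequency of 506i cm-1, and the path has a single stage. The optimised structures have C4-N8 at 1.51 Å at the reactant end of the path and C4-N8 at 1.86 Å at the transition state. The forecast of 2.08 Å for C4-N8 was 0.22 Å too long. For the other breaking bond the corresponding pair is N9-C5 at 1.51 Å at the reactant end of the path and N9-C5 at 1.81 Å at the transition state. The forecast of 2.02 Å for N9-C5 was 0.21 Å too long.

The electronic side of the same structure comes next. By bond order is meant the Wiberg bond order in the IAO basis, by charge the IAO charge, at B3LYP-D3(BJ)/def2-SVP. In these terms the saddle point has a bond order of 0.56 for C4-N8 at the transition state and a bond order of 0.57 for N9-C5. Around the ring the same structure carries a bond order of 1.26 for C4-C2, a bond order of 1.28 for C5-N1 and a bond order of 1.57 for N1-C2. Between the two nitrogens it has a bond order of 2.35 for N8-N9.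

How far have the two breaking bonds travelled? C4-N8 has covered 41% of the way to its product bond order, and N9-C5 has covered 39% of the way to its product bond order. The two breaking bonds have made 40% of their change in bond order on average. The blind forecast that the transition state would be early holds: this is an early transition state. C4-N8 and N9-C5 are about equally far along at the transition state, and along the path C4-N8 and N9-C5 change together. C4-N8 makes up 50% of the stretching of the two breaking bonds in the imaginary mode, and N9-C5 makes up 50% of the stretching of the two breaking bonds in the imaginary mode.

Energies remain to be discussed. Unless something else is named, an energy here is a free energy (low modes after Grimme, 1 M) at B3LYP-D3(BJ)/def2-TZVP on geometries from B3LYP-D3(BJ)/def2-SVP in the gas phase, and a barrier is counted from the reactant at its lowest located minimum. For the step as a whole the calculation has a -50.1 kcal/mol reaction energy in free energy (low modes after Grimme, 1 M) between the separate, relaxed molecules of the two sides at B3LYP-D3(BJ)/def2-TZVP//B3LYP-D3(BJ)/def2-SVP in the gas phase. The remaining question is the height of the barrier, and it is taken across the levels available. On the geometries optimised at B3LYP-D3(BJ)/def2-SVP, the saddle point's and those of the minima on both sides, the barrier in free energy (low modes after Grimme, 1 M) above the reactant at its lowest located minimum in the gas phase comes to 6.0 kcal/mol at B3LYP-D3(BJ)/def2-SVP, 8.0 kcal/mol at M06-2X/def2-TZVP, 11.0 kcal/mol at ωB97X-D/def2-SVP, 9.7 kcal/mol at ωB97X-D/def2-TZVP and 4.6 kcal/mol at B3LYP-D3(BJ)/def2-TZVP. The blind forecast of 20.0 kcal/mol for the barrier in free energy (low modes after Grimme, 1 M) above the reactant at its lowest located minimum at B3LYP-D3(BJ)/def2-TZVP//B3LYP-D3(BJ)/def2-SVP in the gas phase was 15.4 kcal/mol too high.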